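Bonds to make and break in `C[S@:2](=[O:8])[CH2:4][CH2:9]c1cccc(F)c1>>C[S:2][OH:8].Fc1cccc([CH:9]=[CH2:4])c1`: make H9-O8, break H9-C9 and C4-S2. As drawn, from left to right, this step is a sulfoxide syn elimination.

Start with the reactant, a single molecule. S2 carries three groups as drawn: a methyl group, O8 on a bond drawn double, and C4. Sulfur is also a stereocentre here, drawn with a definite configuration. C4 is a methylene carbon, joined to S2 on one side and to C9 on the other. C9 is another methylene carbon, and it bears H9, one further hydrogen and a phenyl ring. That ring carries one fluorine, meta to the chain. So a two-carbon chain runs from sulfur to the ring. Note for later: O8 and H9 sit in the same molecule, with S2, C4 and C9 as the atoms linking them along the bonds. The methyl group on S2 and the fluorinated ring stay as they are on both sides of the arrow.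

Two molecules come out. H9-C9 breaks and H9-O8 forms, so H9 ends up on oxygen. C4-S2 breaks, and the sulfur end parts from the carbon chain. C9-C4 rises to a double bond. One product, `C[S:2][OH:8]`, has S2 bearing the methyl group and O8 on a single bond, O8 bearing the former H9, and no stereocentre mark on sulfur. In the other, `[CH2:4]=[CH:9]c1cccc(F)c1`, C4 is a terminal methylene and C9 bears one hydrogen and the ring.

Both barriers are electronic energies in the gas phase, counted from the reactant at its lowest located minimum, on geometries from B3LYP-D3(BJ)/def2-SVP. 32.3 kcal/mol at M06-2X/def2-TZVP, 34.1 kcal/mol at ωB97M-V/def2-TZVP: this step's barrier moves by +1.8 kcal/mol between the two. The 35 steps of its class computed alike show +1.6 kcal/mol in the median for that change, eight of ten between +1.1 kcal/mol and +1.9 kcal/mol: this step lies inside that span. A next step of this class computed alike: its barrier at M06-2X/def2-TZVP plus the class's median, give or take 0.5 kcal/mol, is what to expect at ωB97M-V/def2-TZVP: it held in eight of ten or more of these steps. This step's own sum, 33.9 kcal/mol, misses its barrier at ωB97M-V/def2-TZVP by 0.2 kcal/mol: within the allowance; without the median added the miss is 1.8 kcal/mol; this step is one of the 35 steps counted.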